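Look at the two structures with me. The forecaster thought at once of a single cycloaddition event between a diene and a ring double bond. Let us fix the names before going on: partner A is `[CH2:8]=[CH:9][C:4](=[CH2:2])F`, which bears C2, C4, C8 and C9, and partner B is `O=C1[CH:6]=[CH:1]C(=O)C(Br)=C1`, which bears C1 and C6. What must happen is readable from the drawing. C8-C1 forms and C2-C6 forms, so a new six-membered carbon ring is fused onto the ring that was already there. In the drawn product C9-C4 rises to a double bond. C8-C9 drops to a single bond, C4-C2 drops to a single bond, and C1-C6 drops to a single bond.

How did the reasoning run from there? The forecaster judged the ring partner to be strongly electron-poor, with both reacting carbons next to carbonyl-bearing positions. It reasoned that the fluorine on C4 should act as a mild donor into the diene, so that the neighbouring end C2 would be the richer terminus. The forecaster concluded that C2-C6 should be the tighter of the two contacts at the saddle point and that C8-C1 should be the wider one. The forecaster argued that the two ring carbons would differ only slightly, so the unevenness was expected to stay moderate.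

And the height of the climb? The forecaster thought the electronic part should be small for such a pair, but that counting from two free molecules would add an entropy cost. It reasoned that fluorine would make the diene somewhat slower to react than a stronger donor would. The forecaster pictured long forming bonds and two partners still close to their starting shapes, so it expected the saddle point to lie on the reactant side of the path.

Now to the computed structure. The reacting atoms form a ring of six atoms, in the endo arrangement. Where does the contact at the unsubstituted end of the diene stand? The optimised saddle point has C8-C1 at 2.27 Å at the transition state. The forecast of 2.40 Å for C8-C1 came out 0.13 Å too long, which counts as a hit. On the fluorine-bearing side you find C2-C6 at 2.20 Å. As to that distance, the forecast of 2.20 Å for C2-C6 came out exactly right, which counts as a hit.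

How far have the bonds come? A word on definitions: the charges are IAO charges and the bond orders are of Wiberg's kind, in the IAO basis, at B3LYP-D3(BJ)/def2-SVP. By that measure, the two forming bonds have made 35% of their change in bond order on average at the transition state. The same analysis yields a synchronicity of 0.93 at the transition state, and along the path the bonds change in one stage. On the place of the saddle point along the path, the blind forecast that the transition state would be early holds: the transition state is early.

What remains is the energy. Keep the convention in mind: energies are given in free energy (harmonic, 1 atm) at ωB97X-D/def2-TZVP//B3LYP-D3(BJ)/def2-SVP in the gas phase, unless something else is named, and a barrier is counted from the separated molecules. What does it cost to bring the two molecules into shape? In the calculation, the 21.0 kcal/mol of electronic energy to distort partner A, the 9.9 kcal/mol of electronic energy to distort partner B and the electronic interaction energy of -23.5 kcal/mol between them add up to the barrier of 7.4 kcal/mol in electronic energy above the separated molecules at B3LYP-D3(BJ)/def2-SVP in the gas phase. How does the result depend on the method? You can see it here: with the saddle point and the minima on both sides kept as optimised at B3LYP-D3(BJ)/def2-SVP, the barrier in free energy (harmonic, 1 atm) above the separated molecules in the gas phase comes to 22.5 kcal/mol at B3LYP-D3(BJ)/def2-SVP, 34.9 kcal/mol at B3LYP/6-31G(d), 20.5 kcal/mol at PBE0-D3(BJ)/def2-SVP, 26.7 kcal/mol at ωB97X-D/def2-SVP and 30.5 kcal/mol at ωB97X-D/def2-TZVP. Turning to the barrier itself, the blind forecast of 27.0 kcal/mol for the barrier in free energy (harmonic, 1 atm) above the separated molecules at ωB97X-D/def2-TZVP//B3LYP-D3(BJ)/def2-SVP in the gas phase came out 3.5 kcal/mol too low.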